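`c1cc([C:4]([CH:3]=[CH2:9])=[N+:7]=[N-:8])co1`

Three groups meet on one carbon, C4, in the reaction as drawn: `c1cc([C:4]([CH:3]=[CH2:9])=[N+:7]=[N-:8])co1>>c1cc([C:4]2=[CH:3][CH2:9][N:8]=[N:7]2)co1`. As drawn, from left to right, this step is a 1,5-electrocyclisation of a vinyldiazo compound to a 3H-pyrazole.

C4 carries no hydrogen. Its three partners are a furan ring, a vinyl group and a diazo group. The furan ring has five members, one of them oxygen, and it is joined to C4 through a ring carbon one atom away from that oxygen. The vinyl group runs from C3, which bears one hydrogen, to the terminal C9, which bears two. The diazo group is a chain of two nitrogens: N7 stands on C4 and carries the formal positive charge, and the terminal N8 carries the formal negative charge. Read along the molecule, C9, C3, C4, N7 and N8 make an open chain of five atoms, with a carbon at one end and a nitrogen at the other. Nothing joins those two ends in the reactant. The furan ring hangs on the middle atom of this chain, and none of its bonds stands among those that change.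

In the step, the C9-N8 bond forms and closes the chain. The C9-C3 and C4-N7 bonds drop to single bonds, and the C3-C4 bond rises to a double bond. The N7-N8 link is drawn double on both sides of the arrow. The product has a new five-membered ring of three carbons and two nitrogens and carries no formal charges; C9 is now a ring methylene bonded to N8, and the furan ring stays on C4.

Gas phase, electronic energies, barriers from the reactant at its lowest located minimum; the geometries come from B3LYP-D3(BJ)/def2-SVP. At B3LYP-D3(BJ)/def2-SVP this step's barrier is 23.5 kcal/mol, at ωB97M-V/def2-TZVP 24.2 kcal/mol: a move by +0.7 kcal/mol. Over 54 steps of the class, computed alike, that change has a median of +0.5 kcal/mol; its middle eight tenths run from -0.5 kcal/mol to +1.0 kcal/mol: this step lies inside that span. The class's median move, +0.5 kcal/mol, is small: what counts on a next step of this class computed alike is the allowance: the barrier at B3LYP-D3(BJ)/def2-SVP with the median added came within 1.0 kcal/mol of the barrier at ωB97M-V/def2-TZVP in eight of ten or more of these steps. Tried on this step: 24.0 kcal/mol expected, 24.2 kcal/mol found at ωB97M-V/def2-TZVP: off by 0.2 kcal/mol, inside the allowance.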